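I have one step in front of me: `COC[N:1]=[N+:7]=[N-:5].C/[CH:6]=[CH:4]/OC(F)(F)F>>COC[N:1]1[N:7]=[N:5][C@@H:6](C)[C@@H:4]1OC(F)(F)F`. The forecaster reasoned that the oxygen on C4 should make C6 the nucleophilic end of the alkene. As drawn, from left to right, this step is a 1,3-dipolar cycloaddition of an azide to an alkene. Partner A is `COC[N:1]=[N+:7]=[N-:5]`, which bears N1, N5 and N7, and partner B is `C/[CH:6]=[CH:4]/OC(F)(F)F`, which bears C4 and C6.

I read the drawing next. N1 carries the methoxymethyl group. C4 carries the oxygen of the trifluoromethyl ether. C6 carries the methyl group. N7 stands between N1 and N5. Two bonds must form: N1-C4 and N5-C6. The product holds a five-membered ring of N1, N7, N5, C6 and C4.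

I go back to the forecaster now. The forecaster reasoned that the trifluoromethyl group would pull density out of the oxygen lone pairs. It expected the alkene to be only weakly activated as a result. It thought the methoxymethyl group on N1 would leave the azide weakly polarized. The forecaster reasoned that N5 should be the azide end best placed to take electron density from the alkene. It expected N5-C6 to be the shorter of the two contacts at the transition state. It expected N1-C4 to stay noticeably longer because C4 would pair with the less electrophilic N1. The forecaster reasoned that neither partner was strongly activated. It expected a barrier in the range typical of azides with such alkenes. It pictured both new bonds still long at the saddle point and the pi systems largely intact. It judged the position of the transition state to be central.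

Now I open the calculation and take one question at a time. Geometry is my first question. The optimised saddle point has N1-C4 at 2.15 Å at the transition state. The forecast of 2.35 Å for N1-C4 is 0.20 Å longer than the calculated value. I move to the second new bond. In the calculation I find N5-C6 at 2.10 Å. The forecast of 2.05 Å for N5-C6 is 0.05 Å shorter than the calculated value and counts as a hit. Side by side, N5-C6 at the transition state, 2.10 Å, is shorter than N1-C4, 2.15 Å. I check the other end of the path. The ring in the product has N1-C4 at 1.43 Å at the product end of the path and N5-C6 at 1.48 Å.

Now I ask about bonding, and I fix the terms first. By bond order is meant the Wiberg bond order in the IAO basis, by charge the IAO charge, at B3LYP-D3(BJ)/def2-SVP. I start with the new bonds. The saddle point carries N1-C4 with a bond order of 0.31 at the transition state and N5-C6 with a bond order of 0.38. Then I take the bonds that were there from the start. The saddle point also has N1-N7 with a bond order of 1.41, C4-C6 with a bond order of 1.49 and N7-N5 with a bond order of 2.08.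

How far have the new bonds come? N1-C4 has made 30% of its change in bond order. N5-C6 has made 38% of its change in bond order. I need one figure for the whole step. The two forming bonds have made 34% of their change in bond order on average. The blind forecast that the transition state would be central does not hold: the transition state is early. Along the path the bonds change in one stage.

One question remains: the energy. Energies are given in electronic energy at ωB97M-V/def2-TZVP//B3LYP-D3(BJ)/def2-SVP in the gas phase and a barrier is counted from the separated molecules, unless something else is named. I take the whole step first. The step as a whole comes with a reaction energy that comes to -36.6 kcal/mol between the separate, relaxed molecules of the two sides, in electronic energy at ωB97M-V/def2-TZVP//B3LYP-D3(BJ)/def2-SVP in the gas phase. Then comes the climb itself, which I read across the levels. Keeping the structures of the saddle point and of the minima on both sides as B3LYP-D3(BJ)/def2-SVP gave them, the barrier in electronic energy above the separated molecules in the gas phase is 16.1 kcal/mol at B3LYP-D3(BJ)/def2-SVP, 21.2 kcal/mol at B3LYP-D3(BJ)/def2-TZVP, 21.9 kcal/mol at ωB97X-D/6-311+G(d,p), 20.1 kcal/mol at ωB97X-D/def2-SVP and 22.8 kcal/mol at ωB97M-V/def2-TZVP. The blind forecast of 19.0 kcal/mol for the barrier in electronic energy above the separated molecules at ωB97M-V/def2-TZVP//B3LYP-D3(BJ)/def2-SVP in the gas phase lies 3.8 kcal/mol under the calculated value.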